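Let us start with what stands on the board: `C[N+:1](=[CH2:2])[C-:7](C#N)[C:5](C)=[O:8]>>C[N:1]1[CH2:2][O:8][C:5](C)=[C:7]1C#N`. On the left, N1 carries a methyl group and a formal positive charge, and it is double-bonded to the methylene end C2. Its third neighbour is C7, which holds the formal negative charge. C7 bears the cyano group and is joined to C5. C5 in turn carries a methyl group and a double bond to O8. So O8 and C2 stand at the two ends of a chain of five atoms: C2, N1, C7, C5, O8.

The step drawn here, read from left to right, is a ring closure of an acyl azomethine ylide to a 4-oxazoline.

The right-hand side shows a five-membered ring, with a methyl group on the nitrogen and a carbon-carbon double bond that carries a methyl group at one end and the cyano group at the other. The formal charges of the left-hand side are gone. Every group stays where it was: the methyl group on N1, the cyano group on C7, the methyl group on C5.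

Comparing the two drawings, C2-O8 forms, and it is the one new bond. C5-O8 drops to a single bond, C7-C5 rises to a double bond, and N1-C2 drops to a single bond.

To follow these changes along the path, we fix our terms: energies are given in electronic energy at B3LYP-D3(BJ)/def2-SVP in the gas phase, unless something else is named, and a barrier is counted from the minimum at the reactant end of the path. In the same spirit, by bond order is meant the Wiberg bond order in the IAO basis. Along the path the bonds change in one stage.

The bond to watch is the new one. Now to C2-O8: at 2% of the stretch of the path in which the bonds change the electronic energy at B3LYP-D3(BJ)/def2-SVP in the gas phase is 6.9 kcal/mol above the minimum at the reactant end of the path, with C2-O8 at 2.45 Å (bond order 0.14).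

Where does the transition state lie? The transition state comes at 48% of the stretch of the path in which the bonds change. Judged by how far the bond changes have come, the transition state is early.

How high does the barrier stand? The calculation finds a 9.6 kcal/mol barrier in electronic energy above the minimum at the reactant end of the path at B3LYP-D3(BJ)/def2-SVP in the gas phase. Right beside it we set a 7.6 kcal/mol barrier in electronic energy above the minimum at the reactant end of the path at ωB97M-V/def2-TZVP//B3LYP-D3(BJ)/def2-SVP in the gas phase.

We return to the bond C2-O8: at 50% of the stretch of the path in which the bonds change the electronic energy at B3LYP-D3(BJ)/def2-SVP in the gas phase is 9.6 kcal/mol above the minimum at the reactant end of the path, with C2-O8 at 2.03 Å (bond order 0.38). The point at 50% of that stretch is not the path's end: its energy stands 12.6 kcal/mol above the minimum at the product end of the path. For the step as a whole, the calculation gives a reaction energy of -3.0 kcal/mol in electronic energy between the minima at the two ends of the path at B3LYP-D3(BJ)/def2-SVP in the gas phase.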